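In `FC(F)(F)c1ccc([C:1]([CH:6]=[C:5]=[O:10])=[O:9])cc1.FC(F)(F)[CH:2]=[O:7]>>FC(F)(F)c1ccc([C:1]2=[CH:6][C:5](=[O:10])[O:7][C@H:2](C(F)(F)F)[O:9]2)cc1`, C1 carries an aryl ring with a trifluoromethyl group at the para position, holds the ketone oxygen O9 and is joined to C6, the neighbour of the ketene carbon C5 with its oxygen O10. In the aldehyde, C2 carries a trifluoromethyl group and a double bond to O7. The bonds O9-C2 and C5-O7 form. C1-C6 rises to a double bond, while O9-C1, C6-C5 and C2-O7 each drop to a single bond. The product holds a six-membered ring with two ring oxygens. The step drawn here, read from left to right, is a [4+2] cycloaddition of an alpha-oxoketene with a carbonyl compound to a 1,3-dioxin-4-one.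

The forecaster reasoned that C5 would be strongly electrophilic toward the oxygen lone pair of O7. It reasoned that the trifluoromethyl group on C2 would make that carbon unusually electrophilic toward O9. It thought that the trifluoromethyl group on the aryl ring would slightly dampen O9 and that the aldehyde activation would outweigh this. The forecaster reasoned that two strong carbon-oxygen sigma bonds would replace a ketene cumulene and a destabilized aldehyde carbonyl. It expected the fluorinated aldehyde to make this step more exothermic than usual.

For what follows, energies are given in electronic energy at ωB97M-V/def2-TZVP//B3LYP-D3(BJ)/def2-SVP in the gas phase, unless something else is named, and a barrier is counted from the separated molecules. The calculation gives a barrier of 2.4 kcal/mol in electronic energy above the separated molecules at ωB97M-V/def2-TZVP//B3LYP-D3(BJ)/def2-SVP in the gas phase. Concerning the barrier, the blind forecast of 12.0 kcal/mol for the barrier in electronic energy above the separated molecules at ωB97M-V/def2-TZVP//B3LYP-D3(BJ)/def2-SVP in the gas phase was 9.6 kcal/mol too high.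

The same saddle point can be quoted in other kinds of energy. Zero-point motion enters with a barrier of 4.0 kcal/mol in electronic energy with zero-point energy above the separated molecules at ωB97M-V/def2-TZVP//B3LYP-D3(BJ)/def2-SVP in the gas phase. The enthalpy of activation is the enthalpy of the transition state minus that of the starting point of the count, which is the electronic energy with zero-point and thermal terms included. This quantity appears as a barrier of 3.4 kcal/mol in enthalpy above the separated molecules at ωB97M-V/def2-TZVP//B3LYP-D3(BJ)/def2-SVP in the gas phase. Free energy then brings a barrier of 17.2 kcal/mol in free energy (harmonic, 1 atm) above the separated molecules at ωB97M-V/def2-TZVP//B3LYP-D3(BJ)/def2-SVP in the gas phase. Treating the low modes after Grimme yields a barrier of 18.2 kcal/mol in free energy (low modes after Grimme, 1 atm) above the separated molecules at ωB97M-V/def2-TZVP//B3LYP-D3(BJ)/def2-SVP in the gas phase. The change of standard state leads to a barrier of 16.3 kcal/mol in free energy (low modes after Grimme, 1 M) above the separated molecules at ωB97M-V/def2-TZVP//B3LYP-D3(BJ)/def2-SVP in the gas phase.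

The count can also start elsewhere. The minimum at the reactant end of the path serves as a second zero, and from there the calculation has a barrier of 9.5 kcal/mol in electronic energy above the complex of the two partners at ωB97M-V/def2-TZVP//B3LYP-D3(BJ)/def2-SVP in the gas phase. The free-energy count from that minimum stands at a barrier of 11.1 kcal/mol in free energy (low modes after Grimme, 1 M) above the complex of the two partners at ωB97M-V/def2-TZVP//B3LYP-D3(BJ)/def2-SVP in the gas phase. Counted from the complex of the two partners the barrier in electronic energy at B3LYP-D3(BJ)/def2-SVP in the gas phase is 9.9 kcal/mol higher than counted from the separated molecules. Keep basis-set superposition in mind: with a double-zeta basis, partners that sit close use each other's basis functions, so the complex and the saddle point both come out a few kcal/mol too low relative to the separated molecules.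

The step has a reaction energy in electronic energy between the minima at the two ends of the path at ωB97M-V/def2-TZVP//B3LYP-D3(BJ)/def2-SVP in the gas phase that comes to -26.8 kcal/mol. It also has a reaction energy in electronic energy between the minima at the two ends of the path at B3LYP-D3(BJ)/def2-SVP in the gas phase that comes to -26.1 kcal/mol. The two sides show a reaction energy in electronic energy between the separate, relaxed molecules of the two sides at ωB97M-V/def2-TZVP//B3LYP-D3(BJ)/def2-SVP in the gas phase that comes to -33.9 kcal/mol. The blind forecast of -30.0 kcal/mol for the reaction energy in electronic energy between the separate, relaxed molecules of the two sides at ωB97M-V/def2-TZVP//B3LYP-D3(BJ)/def2-SVP in the gas phase was 3.9 kcal/mol too high.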